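`C[C:7](/[C:4](N)=[N:8]\N)=[CH:1]\N`

Four atoms make up the ring in which the bonds change at the saddle point: C1, C7, C4 and N8. In the open-chain reactant `C[C:7](/[C:4](N)=[N:8]\N)=[CH:1]\N` they stand in a row. C1 is a carbon bearing one hydrogen and an amino group, and it is joined by a double bond to C7, which carries the methyl group. C7 is joined by a single bond to C4, which bears an amino group of its own and is doubly bonded to N8; N8 in turn carries an amino group. The two ends of this row, C1 and N8, are not bonded in the reactant. In the product `C[C:7]1=[C:4](N)[N:8](N)[CH:1]1N` they are. The bond C1-N8 forms, so a four-membered ring closes. Within the drawn structures, C7-C1 drops to a single bond, C4-C7 rises to a double bond, and C4-N8 drops to a single bond. All four changes belong to the same step.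

The saddle point of this ring closure and the minima on both sides of it were optimised at B3LYP-D3(BJ)/def2-SVP; every other level discussed below is a single point on those geometries. Two questions are then open. How high is the barrier of the step? And by how much does that number move when the level is changed while the structures are kept?

A convention is needed at this point: what follows is electronic energy at B3LYP-D3(BJ)/def2-SVP in the gas phase wherever nothing else is named, with each barrier counted from the minimum at the reactant end of the path. For the closure of the ring the calculation gives a barrier of 49.2 kcal/mol in electronic energy above the minimum at the reactant end of the path at B3LYP-D3(BJ)/def2-SVP in the gas phase. What do the other levels give for the same climb? Taking the functionals one after another, with the saddle point and the minima on both sides kept as optimised at B3LYP-D3(BJ)/def2-SVP, the barrier in electronic energy above the minimum at the reactant end of the path in the gas phase comes to 49.3 kcal/mol at B3LYP/def2-SVP, 51.0 kcal/mol at M06-2X/def2-TZVP, 48.9 kcal/mol at ωB97M-V/def2-TZVP and 49.2 kcal/mol at B3LYP-D3(BJ)/def2-SVP.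

The reaction energy may be followed through the same sequence. At the geometry's own level the calculation gives a reaction energy of 24.1 kcal/mol in electronic energy between the minima at the two ends of the path at B3LYP-D3(BJ)/def2-SVP in the gas phase. With the dispersion term left out it gives a reaction energy of 23.5 kcal/mol in electronic energy between the minima at the two ends of the path at B3LYP/def2-SVP//B3LYP-D3(BJ)/def2-SVP in the gas phase. The next functional yields a reaction energy of 21.7 kcal/mol in electronic energy between the minima at the two ends of the path at M06-2X/def2-TZVP//B3LYP-D3(BJ)/def2-SVP in the gas phase. The remaining one yields a reaction energy of 20.2 kcal/mol in electronic energy between the minima at the two ends of the path at ωB97M-V/def2-TZVP//B3LYP-D3(BJ)/def2-SVP in the gas phase.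

There remain the shifts of the barrier against the level of the geometry, taken in the same order. As for the dispersion correction, at B3LYP-D3(BJ)/def2-SVP, in electronic energy, the D3(BJ) dispersion term moves the barrier, counted from the minimum at the reactant end of the path, by 0.1 kcal/mol, which counts as about the same. For the second functional the calculation shows that going from B3LYP-D3(BJ)/def2-SVP to M06-2X/def2-TZVP//B3LYP-D3(BJ)/def2-SVP, in electronic energy in the gas phase, raises the barrier, counted from the minimum at the reactant end of the path, by 1.8 kcal/mol. For the third, going from B3LYP-D3(BJ)/def2-SVP to ωB97M-V/def2-TZVP//B3LYP-D3(BJ)/def2-SVP, in electronic energy in the gas phase, moves the barrier, counted from the minimum at the reactant end of the path, by 0.2 kcal/mol, which counts as about the same.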